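Both paths start from the same two molecules: `O=[N+]([O-])c1ccc([C:2]#[N+:6][O-:1])cc1` and `C[C:8](F)=[CH2:3]`. The molecule with the nitro group has a benzene ring on C2, with the nitro group opposite it on the ring. A triple bond joins C2 to the positively charged N6, and N6 holds the negatively charged O1. In the other molecule a double bond joins C8, the substituted carbon with its fluorine and methyl group, to the methylene end C3. The chain has two reactive ends, C2 and O1, and the double bond has two ends as well. They can pair in two ways.

What differs, then, is which partner each end of the chain finds. On the substituted carbon at carbon path, C8 meets C2: `O=[N+]([O-])c1ccc([C:2]#[N+:6][O-:1])cc1.C[C:8](F)=[CH2:3]>>C[C@@:8]1(F)[C:2](c2ccc([N+](=O)[O-])cc2)=[N:6][O:1][CH2:3]1`. Here C2-C8 forms and O1-C3 forms. On the substituted carbon at oxygen path, C8 meets O1: `O=[N+]([O-])c1ccc([C:2]#[N+:6][O-:1])cc1.C[C:8](F)=[CH2:3]>>C[C@:8]1(F)[O:1][N:6]=[C:2](c2ccc([N+](=O)[O-])cc2)[CH2:3]1`. Here C2-C3 forms and O1-C8 forms. Each product holds a five-membered ring of C2, N6, O1, C3 and C8. On both paths C8-C3 drops to a single bond, and C2-N6 is drawn triple in the starting molecule and double in the product. Two questions stay open for each path: what do the new bonds look like on the way, and how high is the barrier?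

Take the substituted carbon at carbon path. The five reacting atoms close up into a ring, and the optimised structure has C2-C8 at 2.20 Å and O1-C3 at 2.25 Å at the transition state of the substituted carbon at carbon path. How far have these two bonds come? By bond order is meant the Wiberg bond order in the IAO basis, at B3LYP-D3(BJ)/def2-SVP. C2-C8 stands at 32% of its change in bond order at the transition state of the substituted carbon at carbon path, and O1-C3 stands at 28% of its change in bond order.

Now the rival path. Its five reacting atoms also form a ring, and the computed structure shows C2-C3 at 2.24 Å and O1-C8 at 2.44 Å at the transition state of the substituted carbon at oxygen path. Measured by bond order, C2-C3 stands at 28% of its change in bond order, and O1-C8 stands at 17% of its change in bond order.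

Where do these two saddle points stand along their paths? The transition state is early in both paths.

How high are the barriers? Unless something else is named, an energy here is an electronic energy at ωB97M-V/def2-TZVP on geometries from B3LYP-D3(BJ)/def2-SVP in the gas phase, and a barrier is counted from the separated molecules. In the calculation, from the substituted carbon at oxygen path to the substituted carbon at carbon path the barrier in electronic energy above the separated molecules at ωB97M-V/def2-TZVP//B3LYP-D3(BJ)/def2-SVP in the gas phase goes up by 4.6 kcal/mol, from 14.0 kcal/mol to 18.6 kcal/mol. The substituted carbon at oxygen path is favoured over the substituted carbon at carbon path, of the paths computed.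

What of the two product rings themselves? The reaction energy in electronic energy between the separate, relaxed molecules of the two sides at ωB97M-V/def2-TZVP//B3LYP-D3(BJ)/def2-SVP in the gas phase on the substituted carbon at oxygen path, -58.9 kcal/mol, is lower than that on the substituted carbon at carbon path, -47.5 kcal/mol.

One question remains: how high are the two barriers at the level that supplied the geometries? The barrier in electronic energy above the separated molecules at B3LYP-D3(BJ)/def2-SVP in the gas phase on the substituted carbon at oxygen path, 8.8 kcal/mol, is lower than that on the substituted carbon at carbon path, 13.1 kcal/mol.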